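In `FC(F)(F)[C:4]#[N+:8][N-:9]c1ccccc1` a trifluoromethyl group sits on C4 and a phenyl group on N9, with N8 between them; N8 carries a formal positive charge and N9 a formal negative charge. In `Cl[C:3]#[CH:1]` chlorine sits on C3 and hydrogen on C1. The step is drawn as `FC(F)(F)[C:4]#[N+:8][N-:9]c1ccccc1.Cl[C:3]#[CH:1]>>FC(F)(F)[c:4]1[n:8][n:9](-c2ccccc2)[c:3](Cl)[cH:1]1`. The step drawn here, read from left to right, is a 1,3-dipolar cycloaddition of a nitrile imine to an alkyne. Two bonds form, C4-C1 and N9-C3, so a five-membered ring closes. How high is the barrier of this step? Which kind of energy does the quoted number belong to, and from which starting point is it counted?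

Here the level is ωB97M-V/def2-TZVP//B3LYP-D3(BJ)/def2-SVP in the gas phase, energies are told in electronic energy and a barrier is measured from the separated molecules, save where something else is named. On this convention the step has a barrier that comes to 8.3 kcal/mol in electronic energy above the separated molecules at ωB97M-V/def2-TZVP//B3LYP-D3(BJ)/def2-SVP in the gas phase. Zero-point energy brings a barrier that comes to 8.4 kcal/mol in electronic energy with zero-point energy above the separated molecules at ωB97M-V/def2-TZVP//B3LYP-D3(BJ)/def2-SVP in the gas phase. The next kind of energy gives a barrier that comes to 8.2 kcal/mol in enthalpy above the separated molecules at ωB97M-V/def2-TZVP//B3LYP-D3(BJ)/def2-SVP in the gas phase. The free energy of activation is the difference in Gibbs free energy between the transition state and the starting point, the quantity that enters the rate constant of transition state theory. For this step the calculation finds a barrier that comes to 18.8 kcal/mol in free energy (harmonic, 1 atm) above the separated molecules at ωB97M-V/def2-TZVP//B3LYP-D3(BJ)/def2-SVP in the gas phase. With the low modes treated apart, the step shows a barrier that comes to 19.7 kcal/mol in free energy (low modes after Grimme, 1 atm) above the separated molecules at ωB97M-V/def2-TZVP//B3LYP-D3(BJ)/def2-SVP in the gas phase. A change of standard state gives a barrier that comes to 16.9 kcal/mol in free energy (harmonic, 1 M) above the separated molecules at ωB97M-V/def2-TZVP//B3LYP-D3(BJ)/def2-SVP in the gas phase, and with the low modes treated apart as well it gives a barrier that comes to 17.8 kcal/mol in free energy (low modes after Grimme, 1 M) above the separated molecules at ωB97M-V/def2-TZVP//B3LYP-D3(BJ)/def2-SVP in the gas phase.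

From where is the barrier counted? The two partners also form a complex, the minimum at the reactant end of the path, and this offers a second zero. That zero gives a barrier that comes to 12.2 kcal/mol in electronic energy above the complex of the two partners at ωB97M-V/def2-TZVP//B3LYP-D3(BJ)/def2-SVP in the gas phase. In free energy it gives a barrier that comes to 14.1 kcal/mol in free energy (harmonic, 1 M) above the complex of the two partners at ωB97M-V/def2-TZVP//B3LYP-D3(BJ)/def2-SVP in the gas phase. The gap between the two zeros also has a value at the level of the geometry optimisation. Counted from the complex of the two partners the barrier in electronic energy at B3LYP-D3(BJ)/def2-SVP in the gas phase is 5.5 kcal/mol higher than counted from the separated molecules. The depth of the complex is no sharp number here: in a double-zeta basis close partners borrow each other's basis functions, and that lowers both the complex and the transition state by a few kcal/mol against the separated molecules.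

The path ends at `FC(F)(F)c1cc(Cl)n(-c2ccccc2)n1`, with the new ring closed. The step has a reaction energy that comes to -109.7 kcal/mol in electronic energy between the minima at the two ends of the path at B3LYP-D3(BJ)/def2-SVP in the gas phase. The calculation also gives a reaction energy that comes to -114.2 kcal/mol in electronic energy between the minima at the two ends of the path at ωB97M-V/def2-TZVP//B3LYP-D3(BJ)/def2-SVP in the gas phase.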